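Start with what sits on the reacting atoms. The azide `C=CC[N:3]=[N+:9]=[N-:7]` carries an allyl group on N3, and N7 at its other end bears no group at all. The alkyne `c1coc(C[C:6]#[CH:4])n1` has a lone hydrogen on C4, while C6 carries a methylene group that links it to an oxazole ring.

Either end of the azide can meet either end of the alkyne, and that gives two rival cycloadditions from the same pair of molecules. On the substituted carbon at terminal nitrogen path, N3-C4 and N7-C6 form, as drawn in `C=CC[N:3]=[N+:9]=[N-:7].c1coc(C[C:6]#[CH:4])n1>>C=CC[n:3]1[n:9][n:7][c:6](Cc2ncco2)[cH:4]1`, and the product is `C=CC[n:3]1[cH:4][c:6](Cc2ncco2)[n:7][n:9]1`. On the substituted carbon at substituted nitrogen path, N3-C6 and N7-C4 form, as drawn in `C=CC[N:3]=[N+:9]=[N-:7].c1coc(C[C:6]#[CH:4])n1>>C=CC[n:3]1[n:9][n:7][cH:4][c:6]1Cc1ncco1`, and the product is `C=CC[n:3]1[n:9][n:7][cH:4][c:6]1Cc1ncco1`. Each path makes two new bonds and closes a five-membered triazole ring. In the first product N3 sits beside C4 and its hydrogen. In the second, N3 with its allyl group sits beside C6 with its oxazolylmethyl group.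

The forecaster thought that the methylene link would leave the oxazole ring only a weak pull on the alkyne. The forecaster judged that the orbital match would lean slightly toward the substituted nitrogen path. The forecaster reasoned that this same path would bring the allyl and oxazolylmethyl groups together at the forming N3-C6 bond. The forecaster expected that the two transition states would stay close in energy. The forecaster expected that the substituted carbon at terminal nitrogen path would have the lower barrier by a narrow gap.

Energies are given in electronic energy at ωB97M-V/def2-TZVP//B3LYP-D3(BJ)/def2-SVP in the gas phase and a barrier is counted from the separated molecules, unless something else is named. On the order of the two barriers, the blind forecast that the substituted carbon at terminal nitrogen path would have the lower barrier does not hold: the barrier in electronic energy above the separated molecules at ωB97M-V/def2-TZVP//B3LYP-D3(BJ)/def2-SVP in the gas phase on the substituted carbon at substituted nitrogen path, 16.5 kcal/mol, is lower than that on the substituted carbon at terminal nitrogen path, 18.7 kcal/mol. The blind forecast of 1.2 kcal/mol for the gap by which the substituted carbon at terminal nitrogen path would lie below the other, both barriers taken in electronic energy above the separated molecules at ωB97M-V/def2-TZVP//B3LYP-D3(BJ)/def2-SVP in the gas phase, came out 3.4 kcal/mol too large.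

Now follow each path to its transition state. On the terminal nitrogen route the reacting atoms form a ring of five atoms. The optimised structure has 2.16 Å for N3-C4 and 2.20 Å for N7-C6 at the transition state of the substituted carbon at terminal nitrogen path. Turning to the other route, the saddle point has 2.19 Å for N3-C6 and 2.16 Å for N7-C4 at the transition state of the substituted carbon at substituted nitrogen path.

Between the two barriers, the barrier in electronic energy above the separated molecules at ωB97M-V/def2-TZVP//B3LYP-D3(BJ)/def2-SVP in the gas phase of the substituted carbon at substituted nitrogen path lies 2.2 kcal/mol below that of the substituted carbon at terminal nitrogen path. The substituted carbon at substituted nitrogen path is favoured over the substituted carbon at terminal nitrogen path, of the paths computed.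

What sets the two transition states apart? The bond orders are of Wiberg's kind, in the IAO basis and the charges are IAO charges, at B3LYP-D3(BJ)/def2-SVP. The transition state is early in both paths. How far have the new bonds come on each route? N3-C4 and N7-C6 are about equally far along at the transition state of the substituted carbon at terminal nitrogen path, and N7-C4 and N3-C6 are about equally far along at the transition state of the substituted carbon at substituted nitrogen path.

At the azide end, the two paths are about the same in the charge on N3 and the charge on N7, all at the transition state. Next come the two alkyne carbons. They carry -0.19 e on C4 at the transition state of the substituted carbon at terminal nitrogen path and -0.04 e on C6. On the other route they carry -0.23 e on C4 at the transition state of the substituted carbon at substituted nitrogen path and -0.01 e on C6.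

For the finished triazoles, the reaction energy in electronic energy between the separate, relaxed molecules of the two sides at ωB97M-V/def2-TZVP//B3LYP-D3(BJ)/def2-SVP in the gas phase on the substituted carbon at terminal nitrogen path, -77.6 kcal/mol, and that on the substituted carbon at substituted nitrogen path, -78.1 kcal/mol, are about the same. As a last comparison, the barrier in electronic energy above the separated molecules at B3LYP-D3(BJ)/def2-SVP in the gas phase on the substituted carbon at terminal nitrogen path, 12.0 kcal/mol, is higher than that on the substituted carbon at substituted nitrogen path, 9.2 kcal/mol.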